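How high is the barrier of the step `[CH2:4]=[S+:8][O-:3].CC(C)(C)C(=O)[CH:5]=[CH2:6]>>CC(C)(C)C(=O)[C@H:5]1[CH2:4][S:8][O:3][CH2:6]1`, how long are its two forming bonds at the transition state, and where along the path does that transition state lie?

At the sight of the structures the forecaster reasoned that the terminal carbon C6 should be electron poor and that the negatively charged O3 should lead the attack there. It expected O3-C6 to be the more advanced bond at the transition state, and it expected C4-C5 to stay at a long distance. The forecaster judged the transition state to be central, with one bond fairly advanced and the other far from formed. For the energy, the forecaster reasoned that a small, reactive dipole and an activated alkene should meet at a moderate electronic cost. It argued that bringing two molecules together and freezing their rotations should add an entropic penalty to the free energy. The forecaster concluded that these two terms should fix its figure for the barrier.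

The step drawn here, read from left to right, is a 1,3-dipolar cycloaddition of a sulfine (a thiocarbonyl oxide) to an alkene.

The answer begins with the structures. Partner A is `[CH2:4]=[S+:8][O-:3]`, which bears O3, C4 and S8, and partner B is `[CH2:6]=[CH:5]C(=O)C(C)(C)C`, which bears C5 and C6. In partner A, C4 carries two hydrogens and is doubly bonded to S8, which carries O3 with its formal negative charge. In partner B, C5 and C6 share the double bond, and C5 carries the carbonyl group with its tert-butyl group. Two bonds form, C4-C5 and O3-C6, and they close a five-membered ring of C4, C5, C6, O3 and S8. C4-S8 drops to a single bond, and C5-C6 drops to a single bond.

Along the path the bonds change in one stage. The transition state on this path is exo, with the carbonyl group of partner B s-cis to the C5-C6 double bond, and its reacting atoms form a ring of five atoms.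

The lengths of the new bonds come next. On the carbon side the optimised structure has C4-C5 at 2.35 Å at the transition state. The forecast of 2.45 Å for C4-C5 came out 0.10 Å too long, which counts as a hit. On the oxygen side the same structure has O3-C6 at 1.99 Å. The forecast of 2.05 Å for O3-C6 came out 0.06 Å too long, which counts as a hit. The finished ring has C4-C5 at 1.55 Å at the product end of the path and O3-C6 at 1.43 Å.

The next question is how far the bonds have come. Here the bond orders are of Wiberg's kind, in the IAO basis and the charges are IAO charges, at B3LYP-D3(BJ)/def2-SVP. The calculation assigns a bond order of 0.32 for C4-C5 at the transition state and a bond order of 0.41 for O3-C6. The bonds of the partners themselves stand at a bond order of 1.42 for C4-S8, a bond order of 1.44 for C5-C6 and a bond order of 1.12 for S8-O3. C4-C5 stands at 32% of its change in bond order, and O3-C6 stands at 41% of its change in bond order. The two forming bonds have made 37% of their change in bond order on average, and the structure has a synchronicity of 0.88 at the transition state. The blind forecast that the transition state would be central does not hold: this is an early transition state.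

The orbitals and the charges of the two partners can be read off next. Partner A has the HOMO of partner A at -7.3 eV at B3LYP-D3(BJ)/def2-SVP and the LUMO of partner A at -2.3 eV at B3LYP-D3(BJ)/def2-SVP. Partner B has the HOMO of partner B at -6.8 eV at B3LYP-D3(BJ)/def2-SVP and the LUMO of partner B at -1.7 eV at B3LYP-D3(BJ)/def2-SVP. Of the two possible pairings, the gap from the HOMO of partner B to the LUMO of partner A at B3LYP-D3(BJ)/def2-SVP, 4.5 eV, is smaller than the gap from the HOMO of partner A to the LUMO of partner B at B3LYP-D3(BJ)/def2-SVP, 5.6 eV. The calculation places a net charge of -0.01 e on partner A at the transition state and a net charge of 0.01 e on partner B at the transition state.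

Energies remain to be settled. For all of them, energies are given in free energy (low modes after Grimme, 1 M) at ωB97M-V/def2-TZVP//B3LYP-D3(BJ)/def2-SVP in the gas phase, unless something else is named, and a barrier is counted from the separated molecules. The electronic barrier can be split into its parts: the 11.7 kcal/mol of electronic energy to distort partner A, the 8.2 kcal/mol of electronic energy to distort partner B and the electronic interaction energy of -13.8 kcal/mol between them add up to the barrier of 6.1 kcal/mol in electronic energy above the separated molecules at B3LYP-D3(BJ)/def2-SVP in the gas phase. Between the two partners, the electronic distortion energy of partner B at B3LYP-D3(BJ)/def2-SVP in the gas phase, 8.2 kcal/mol, is smaller than that of partner A, 11.7 kcal/mol.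

Two continuum models then enter, each for two media. Going from the gas phase to a conductor-like polarizable continuum model of toluene at B3LYP-D3(BJ)/def2-SVP, in electronic energy, raises the barrier, counted from the separated molecules, by 1.2 kcal/mol. Going from the gas phase to the SMD (solvation model based on density) continuum model of toluene at B3LYP-D3(BJ)/def2-SVP, in electronic energy, moves the barrier, counted from the separated molecules, by 0.5 kcal/mol, which counts as about the same. Going from the gas phase to a conductor-like polarizable continuum model of acetonitrile at B3LYP-D3(BJ)/def2-SVP, in electronic energy, raises the barrier, counted from the separated molecules, by 2.3 kcal/mol. Going from the gas phase to the SMD (solvation model based on density) continuum model of acetonitrile at B3LYP-D3(BJ)/def2-SVP, in electronic energy, moves the barrier, counted from the separated molecules, by 1.0 kcal/mol, which counts as about the same.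

The whole step, from one side of the equation to the other, carries a -18.3 kcal/mol reaction energy in free energy (low modes after Grimme, 1 M) between the separate, relaxed molecules of the two sides at ωB97M-V/def2-TZVP//B3LYP-D3(BJ)/def2-SVP in the gas phase.

This leaves the height of the climb, the first thing the question asked for. The barrier in free energy (low modes after Grimme, 1 M) above the separated molecules in the gas phase, always with the saddle point and the minima on both sides as optimised at B3LYP-D3(BJ)/def2-SVP, comes to 19.3 kcal/mol at B3LYP-D3(BJ)/def2-SVP, 27.4 kcal/mol at B3LYP/6-31G(d), 29.4 kcal/mol at M06-2X/def2-TZVP, 26.6 kcal/mol at ωB97X-D/6-311+G(d,p) and 30.2 kcal/mol at ωB97M-V/def2-TZVP. The blind forecast of 25.0 kcal/mol for the barrier in free energy (low modes after Grimme, 1 M) above the separated molecules at ωB97M-V/def2-TZVP//B3LYP-D3(BJ)/def2-SVP in the gas phase came out 5.2 kcal/mol too low.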